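`CCC/[C:9](C)=[S+:8]/[O-:3].C1CC1[C:6]#[CH:7]`

Two bonds have to be made here, C9-C7 and O3-C6, and the board shows where: `CCC/[C:9](C)=[S+:8]/[O-:3].C1CC1[C:6]#[CH:7]>>CCC[C@@:9]1(C)[S:8][O:3][C:6](C2CC2)=[CH:7]1`. On the left, C9 is the sulfine carbon, carrying a propyl and a methyl group, with S8 bonded to it and O3 on S8. On the right, C6 carries the cyclopropyl ring and C7 its hydrogen. C9-S8 drops to a single bond. C7-C6 is drawn triple on the left and double on the right. C9, S8, O3, C6 and C7 then make up the ring of the product, five atoms around, with the methyl and propyl groups both on C9. As drawn, from left to right, this step is a 1,3-dipolar cycloaddition of a sulfine (a thiocarbonyl oxide) to an alkyne. This sulfine has two forms, and this step starts from the one with the larger group on carbon across from the oxygen; its barrier and reaction energy count from that form alone.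

We want the saddle point between these two sides, where the reacting atoms form a ring of five atoms. Its geometry, and that of the minima on both sides, comes from an optimisation at B3LYP-D3(BJ)/def2-SVP in the gas phase. Every other level we take up is a single point on those same structures. That leaves three questions on the board. What does a change of level do to the barrier, and in which direction? How high is the barrier at each level? And what is the reaction energy at each level?

Before we write any energy down, we fix the terms: energies are given in electronic energy at B3LYP-D3(BJ)/def2-SVP in the gas phase and a barrier is counted from the separated molecules, unless something else is named. We begin with the shifts, and with B3LYP/6-31G(d), whose name opens like that of the geometry's own level. Set against B3LYP-D3(BJ)/def2-SVP, B3LYP/6-31G(d)//B3LYP-D3(BJ)/def2-SVP raises the barrier, counted from the separated molecules, by 6.5 kcal/mol; both barriers are in electronic energy in the gas phase. Next on the board comes ωB97M-V/def2-TZVP, a different name altogether. Set against B3LYP-D3(BJ)/def2-SVP, ωB97M-V/def2-TZVP//B3LYP-D3(BJ)/def2-SVP raises the barrier, counted from the separated molecules, by 9.3 kcal/mol; both barriers are in electronic energy in the gas phase.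

Now we write the barriers themselves under those shifts, with the geometry's own level at the head of the row. Level after level on the same structures (the saddle point and the minima on both sides, from B3LYP-D3(BJ)/def2-SVP), the barrier in electronic energy above the separated molecules in the gas phase reads 14.2 kcal/mol at B3LYP-D3(BJ)/def2-SVP, 20.7 kcal/mol at B3LYP/6-31G(d) and 23.5 kcal/mol at ωB97M-V/def2-TZVP.

We turn to the other end of the path, the ring on the right of the board. The calculation gives a reaction energy of -59.7 kcal/mol at B3LYP-D3(BJ)/def2-SVP in the gas phase, in electronic energy, between the separate, relaxed molecules of the two sides. Beside it we write a reaction energy of -51.1 kcal/mol at B3LYP/6-31G(d)//B3LYP-D3(BJ)/def2-SVP in the gas phase, in electronic energy, between the separate, relaxed molecules of the two sides. The final entry in the row is a reaction energy of -49.3 kcal/mol at ωB97M-V/def2-TZVP//B3LYP-D3(BJ)/def2-SVP in the gas phase, in electronic energy, between the separate, relaxed molecules of the two sides.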